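Begin at the reactant end of the path, before any bond has started to change. What stands there? Two molecules, and the step that joins them is drawn as `Fc1ccc([C:6]#[N+:9][O-:1])cc1.CO[C:7]#[C:3]C>>CO[c:7]1[o:1][n:9][c:6](-c2ccc(F)cc2)[c:3]1C`.

The step drawn here, read from left to right, is a 1,3-dipolar cycloaddition of a nitrile oxide to an alkyne.

What is the nitrile oxide here? It is `[O-:1][N+:9]#[C:6]c1ccc(F)cc1`. Its reacting atoms make a chain of three: C6, N9, O1. C6 is joined to N9 by a triple bond, and N9 to O1 by a single bond. N9 carries the positive formal charge and O1 the negative one. O1 ends the chain and bears nothing else. C6 carries a phenyl ring, and that ring has a fluorine atom para to C6.

What is the alkyne? It is `C[C:3]#[C:7]OC`. Its triple bond joins C3 and C7, the two reacting atoms of this molecule. C7 bears a methoxy group, bound through its oxygen. C3 bears a methyl group. Both alkyne carbons are thus substituted, and they carry different groups.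

Which atoms meet? C6-C3 forms, joining the carbon that bears the fluorophenyl ring to the carbon that bears the methyl group. O1-C7 forms, joining the oxygen at the end of the chain to the carbon that bears the methoxy group. These are the two new bonds of the step. Nothing breaks as drawn: each pair of atoms bonded in the reactants stays bonded in the product.

What shape do the reacting atoms take on the way? At the saddle point they form a ring of five atoms, made up of the three from the nitrile oxide and the two from the alkyne.

What comes out at the far end of the path? The product is `CO[c:7]1[o:1][n:9][c:6](-c2ccc(F)cc2)[c:3]1C`, an isoxazole. Its ring has five members, which run O1, N9, C6, C3, C7 and back to O1. The atoms C6 and N9, triple-bonded in the reactant, are now neighbours in this ring, and so are C3 and C7. The formal charges of the reactant are gone from the drawn product. The ring keeps every group the reactants brought: the methoxy group on C7, the methyl group on C3 and the fluorophenyl ring on C6, while N9 and O1 carry none.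

Energies are electronic, at B3LYP-D3(BJ)/def2-SVP in the gas phase, counted from the complex of the two partners; how far a bond has come means the share made of its change in Wiberg bond order between the path's two ends. 19.0 kcal/mol is the barrier, -80.0 kcal/mol the reaction energy. The saddle point in numbers: C6-C3 2.24 Å (bond order 0.25) and O1-C7 2.46 Å (bond order 0.15).

On the mean the two forming bonds have come 17% of their way at the saddle point; the 118 steps of its class computed alike show a median of 18%, eight of ten between 16% and 20%: this step lies at the lower edge of that span, within a point of its end. These steps split at their median reaction energy, -76.2 kcal/mol: the more downhill half has its saddle points at a median of 17%, the other half at 19%: in this class the bonds have come less far at the saddle points of the more downhill steps; this step is of the more downhill half. Three classes computed alike, in the order of their median reaction energies, each with that median and with the median of how far the bonds have come at its saddle points: this step's class, 118 steps: -76.2 kcal/mol, 18%; a retro-Diels-Alder loss of an alkene from a bicyclooctadiene to an arene, 43 steps: -10.3 kcal/mol, 50%; a four-electron ring opening of a 1-azetine, 284 steps: -6.2 kcal/mol, 46%. Within 2 points of the median of this step's class: there lie eight of ten or more of its steps, and so much a next step of the class has to allow for; less far the more downhill that next step is.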